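At the reactant end of the path, before any bond has started to change, there are two separate molecules, and both are ketenes. With its reacting atoms labelled, the step reads `CC=[C:6]=[O:7].C[C:2](F)=[C:9]=O>>C/C=[C:6]1\[O:7][C:9](=O)[C@:2]1(C)F`. As drawn, from left to right, this step is a [2+2] cycloaddition of two ketenes to a 4-alkylidene beta-lactone (the diketene type).

Take the left-hand molecule, `CC=[C:6]=[O:7]`. Its chain runs from a methyl group to a carbon bearing one hydrogen, then by a double bond to C6, then by a second double bond to O7. C6 carries no hydrogen. Its only neighbours are the hydrogen-bearing carbon and O7, and O7 is bonded to nothing else. The methyl group therefore stands one carbon away from C6, and the hydrogen-bearing carbon sits directly next to it.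

The second molecule, `C[C:2](F)=[C:9]=O`, has the same carbon, carbon, oxygen backbone. Here C2 is double-bonded to C9, and C9 is double-bonded to an oxygen that carries no label. C2 bears a methyl group and a fluorine atom and has no hydrogen. C9 bears no group at all beyond C2 and its oxygen.

Now the bonds. Two bonds form, and each of them joins one molecule to the other. C2-C6 is a new carbon-carbon bond, running from the carbon with the fluorine and methyl group to the inner carbon of the other ketene. C9-O7 is a new carbon-oxygen bond, running from the inner carbon of the fluorinated ketene to the oxygen of the other one. Two bonds that are already there change as well: C2-C9 drops to a single bond, and C6-O7 drops to a single bond.

The product, `C/C=[C:6]1\[O:7][C:9](=O)[C@:2]1(C)F`, has a four-membered ring made of C2, C6, O7 and C9. O7 is the ring oxygen, bonded to both C6 and C9. C9 keeps its double bond to the unlabelled oxygen, which lies outside the ring. C6 keeps its double bond to the hydrogen-bearing carbon, which also lies outside the ring and still carries its methyl group. C2 now holds four different groups: the fluorine atom, the methyl group, C6 and C9.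

At B3LYP-D3(BJ)/def2-SVP in the gas phase: electronic energies, counted from the complex of the two partners; a bond's progress is the share made of its change in Wiberg bond order between the path's two ends. The barrier comes to 16.0 kcal/mol, the reaction energy to -36.9 kcal/mol. The saddle point in numbers: C2-C6 1.80 Å (bond order 0.53) and C9-O7 2.75 Å (bond order 0.10). On the mean the two forming bonds have come 32% of their way at the saddle point; the 251 steps of its class computed alike show a median of 33%, eight of ten between 26% and 44%: this step lies inside that span. Up to a reaction energy of -30.8 kcal/mol, their median, these steps make up the more downhill half, with saddle points at a median of 28%; the other half at 39%: in this class the bonds have come less far at the saddle points of the more downhill steps; this step is of the more downhill half. Three classes, computed alike and ordered by their median reaction energies, each with that median and, behind it, the median of how far the bonds have come at its saddle points: a diimide reduction of an alkyne, 67 steps: -89.5 kcal/mol, 15%; this step's class, 251 steps: -30.8 kcal/mol, 33%; a 1,5-shift of an acyl group between the two oxygens of an enol ester of a 1,3-dicarbonyl compound, 73 steps: +0.3 kcal/mol, 50%. In 97 of every 100 steps of this step's class the bond that stands in C2-C6's place is further along at the saddle point than the one in C9-O7's, in 0 the other way round; in 3 the two are level or no call can be made; in this step C2-C6 is the further along. In this step's class the bonds have come within 11 points of the class's median in eight of ten or more of the steps: so much to allow for on a next step of the class; less far the more downhill that next step is.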